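The bonds to be broken in `C[C:2]1=[C:9](c2cc(F)cc(F)c2)[C@H:5]2CC[C@@H:6]1[C:7]2=[O:1]>>C[C:2]1=[CH:6]CC[CH:5]=[C:9]1c1cc(F)cc(F)c1.[C-:7]#[O+:1]` are C5-C7 and C6-C7, while C5-C9 and C2-C6 gain double-bond character. As drawn, from left to right, this step is a cheletropic loss of carbon monoxide from a cyclic ketone to a diene. The reactant is a bicyclic ketone with two bridgehead carbons, C5 and C6, each bearing one hydrogen atom. Three links join these bridgeheads: the carbonyl carbon C7 alone, a chain of two methylene groups, and the alkene carbons C9 and C2, with C9 bonded to C5 and C2 bonded to C6. C5, C9, C2, C6 and the two methylene carbons make up a six-membered ring of the reactant. C7 links C5 to C6 across that ring and closes two five-membered rings. Besides these two bridgeheads, C7 is bonded only to O1. C2 carries a methyl group, and C9 carries a phenyl ring with fluorine atoms at both meta positions, which makes the alkene tetrasubstituted. C5 and C6 are both stereocentres as drawn. Breaking C5-C7 and C6-C7 frees C7 and O1 as `[C-:7]#[O+:1]`, in which C7-O1 rises to a triple bond. The six-membered ring remains in `C[C:2]1=[CH:6]CC[CH:5]=[C:9]1c1cc(F)cc(F)c1`, where C5-C9 and C2-C6 are the new double bonds and C9-C2 drops to a single bond. C5 now bears one hydrogen atom and a methylene neighbour besides its double bond to C9, and C6 bears the same pair besides its double bond to C2. Electronic energies in the gas phase, barriers from the reactant at its lowest located minimum; both levels on geometries from B3LYP-D3(BJ)/def2-SVP. This step's barrier is 37.4 kcal/mol at B3LYP/def2-SVP and 36.3 kcal/mol at B3LYP-D3(BJ)/def2-SVP: it moves by -1.1 kcal/mol. Eight of ten of the 378 steps of its class computed alike show a move between -1.8 kcal/mol and -0.6 kcal/mol, with a median of -1.1 kcal/mol: this step lies inside that span. Add the class's median to a barrier at B3LYP/def2-SVP: in eight of ten or more of these steps the sum lay within 0.7 kcal/mol of the barrier at B3LYP-D3(BJ)/def2-SVP; on a next step of the class allow for as much. For this step too the sum came within the allowance: 36.3 kcal/mol, 0.0 kcal/mol from its barrier at B3LYP-D3(BJ)/def2-SVP.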